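`C/[N:1]=[N+:4](\C)[N-:3]C(=O)C(F)(F)F.C[CH:9]=[CH2:5]>>C[N:1]1[N:4](C)[N:3](C(=O)C(F)(F)F)[C@@H:9](C)[CH2:5]1`

`C/[N:1]=[N+:4](\C)[N-:3]C(=O)C(F)(F)F.COC[CH:9]=[CH2:5]>>COC[C@H:9]1[N:3](C(=O)C(F)(F)F)[N:4](C)[N:1](C)[CH2:5]1`

Read from left to right, both reactions drawn here are of one class: each is a 1,3-dipolar cycloaddition of an azimine to an alkene.

The single change between the two structures lies on the alkene carbon C9: the methyl member carries a methyl group there, and the methoxymethyl member carries a methoxymethyl group, whose methylene carbon is joined to C9 and bears an ether oxygen with its own methyl group. C9 is itself a reacting atom: the changed group sits directly on an atom that gains a bond, and in the methoxymethyl member one carbon stands between C9 and the ether oxygen. All other atoms are common to both members. The azimine is a chain of three nitrogens. N1 bears a methyl group and is doubly bonded to N4; N4, the middle atom, bears a methyl group and the formal positive charge; N3 bears the formal negative charge and a trifluoroacetyl group. In each alkene, C5 is the unsubstituted methylene end of the double bond. Two bonds form, N1-C5 and N3-C9, and no bond breaks as drawn. In the same step, N1-N4 drops to a single bond and C5-C9 drops to a single bond. The product of each member is a saturated ring of five atoms, N1, N4, N3, C9 and C5, with methyl groups on N1 and N4, the trifluoroacetyl group on N3, and the varied group on the stereocentre C9.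

Gaps of 1.0 kcal/mol or less are left uncalled; no structure is optimised anew in the solvent model: the geometries are the gas-phase ones; the barriers are given in electronic energy, all of them at B3LYP-D3(BJ)/def2-SVP; a barrier means, for both members, the height above the separated molecules.

The barriers in the gas phase are 5.0 kcal/mol for the methyl member and 2.7 kcal/mol for the methoxymethyl member: the two lie 2.3 kcal/mol apart, and the methoxymethyl member has the lower barrier.

In a conductor-like polarizable continuum model of toluene, the methyl member has a barrier of 7.7 kcal/mol and the methoxymethyl member one of 6.1 kcal/mol: the methoxymethyl member has the lower barrier, by 1.6 kcal/mol.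

The barriers move by +2.7 kcal/mol for the methyl member and by +3.4 kcal/mol for the methoxymethyl member between the gas phase and the conductor-like model of toluene; taken as the methoxymethyl member's barrier less the methyl member's, the gap is -2.3 kcal/mol in the gas phase and -1.6 kcal/mol in the conductor-like model of toluene, a move of 0.7 kcal/mol.

Taking the counted pairs of the class together, 133 pairs of 124 reactions, a single barrier moves by a median of 2.7 kcal/mol, the gap of a pair by a median of 0.5 kcal/mol, signs left aside; eight of ten gaps stay within 1.0 kcal/mol; of the 78 pairs whose gap is called in the gas phase, the order in the conductor-like model of toluene is the same in 62, the reverse in none and too close to call in 16; this pair is one of those counted.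

Where a further pair of the class comes in, take the gap in the gas phase as the estimate of the gap in the conductor-like model of toluene, usually to within 1.0 kcal/mol; against a gap's 0.5 kcal/mol, a barrier's own median move is 2.7 kcal/mol: twice as much or more; the 1.0 kcal/mol comes from the spread of the gaps' moves and says nothing of the error of the continuum model.

For this pair the gap's move is 0.7 kcal/mol: within the 1.0 kcal/mol that covers eight cases of ten; the methoxymethyl member has the lower barrier in the gas phase and in the conductor-like model of toluene alike: the order holds.

How often such an estimate holds was counted on some computed cases of the class; for further cases it may hold less often.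

With the geometries unchanged, a better level, ωB97M-V/def2-TZVP, gives gas-phase barriers of 12.1 kcal/mol for the methyl member and 10.4 kcal/mol for the methoxymethyl member.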